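`CS[C:9](=[S:1])[O:6][CH2:3][CH2:2]O[Si](C)(C)C`

Bonds to make and break, by label: H2-S1 has to form, H2-C2 and C3-O6 have to break, all in `CS[C:9](=[S:1])[O:6][CH2:3][CH2:2]O[Si](C)(C)C>>CS[C:9]([SH:1])=[O:6].C[Si](C)(C)O[CH:2]=[CH2:3]`. The step drawn here, read from left to right, is a Chugaev elimination.

Note to self, start with the reactant, `CS[C:9](=[S:1])[O:6][CH2:3][CH2:2]O[Si](C)(C)C`: one open-chain molecule, a xanthate. C9 is the thiocarbonyl carbon and carries three things: S1 by a double bond, O6 by a single bond, and a methylthio group. That methylthio group stays on C9 and has no labelled bond that changes. O6 links C9 to a two-carbon chain. C3 is the methylene carbon bonded to O6, and C3 is also bonded to C2. C2 carries H2, another hydrogen and the trimethylsilyloxy group, whose oxygen and silicon atoms are unlabelled and keep their bonds.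

Trace the path along the bonds from S1 to H2: S1, C9, O6, C3, C2, H2. At the saddle point these reacting atoms form a ring of six atoms. H2 leaves C2 and ends up on S1, a thiocarbonyl sulfur at the far end of that path. Breaking C3-O6 cuts the one molecule into two.

Two molecules come out. In `CS[C:9](=[O:6])[SH:1]`, S1 now bears the former H2: C9-S1 drops to a single bond, O6-C9 rises to a double bond, and C9 still has its methylthio group. In `[CH2:3]=[CH:2]O[Si](C)(C)C`, C2-C3 rises to a double bond: C2 bears the trimethylsilyloxy group and one hydrogen, and C3 is a methylene end.

Barriers from the reactant at its lowest located minimum, in electronic energy, in the gas phase, on geometries optimised at B3LYP-D3(BJ)/def2-SVP.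

The barrier of this step: 40.4 kcal/mol at B3LYP/def2-SVP; 39.8 kcal/mol at B3LYP-D3(BJ)/def2-SVP; the move, -0.6 kcal/mol.

Its class, 105 steps computed alike, has a median of -0.4 kcal/mol for that change, with eight of ten from -1.7 kcal/mol to +0.7 kcal/mol: this step lies inside that span.

Between B3LYP/def2-SVP and B3LYP-D3(BJ)/def2-SVP the class's median move is small, -0.4 kcal/mol: on a next step of this class computed alike it is the allowance that counts: 1.3 kcal/mol around the barrier at B3LYP/def2-SVP with the median added, as in eight of ten or more of these steps.

This step's own sum, 40.0 kcal/mol, misses its barrier at B3LYP-D3(BJ)/def2-SVP by 0.2 kcal/mol: within the allowance; with nothing added the two barriers lie 0.6 kcal/mol apart; this step is one of the 105 steps counted.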